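In `COc1cccc(/[N:9]=[C:3](\C)[O:1][C:5](C)=O)c1>>COc1cccc([N:9]([C:3](C)=[O:1])[C:5](C)=O)c1`, an aryl ring with a methoxy group meta to the nitrogen sits on N9, a methyl group sits on C3, and a methyl group and a carbonyl oxygen sit on C5.

The step drawn here, read from left to right, is a Mumm rearrangement.

The reactant is an isoimide, a neutral open-chain molecule in which the four reacting atoms stand in a row: N9 is double-bonded to C3, C3 is singly bonded to O1, and O1 is singly bonded to C5. The three groups on C3 are therefore N9, O1 and the methyl group. As drawn, the aryl ring on N9 and the methyl group on C3 lie cis across the double bond. N9 bears only the aryl ring and C3, and it carries no hydrogen. C5 is the carbonyl carbon of an acetyl group attached through O1. The methoxy group and the aryl ring hold none of the bonds that change.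

Between the two sides of the reaction, the acetyl group passes from O1 to N9. The new bond N9-C5 forms and O1-C5 breaks in the same step. C3-O1 rises to a double bond, and C3-N9 drops to a single bond. Both sides hold the same atoms, so the step is an isomerisation: nothing enters or leaves. The product is an imide, in which N9 now bears the aryl ring and two acetyl groups, one built on C3 with O1 as its carbonyl oxygen and the other built on C5.

The geometries come from B3LYP-D3(BJ)/def2-SVP; the barriers, electronic energies in the gas phase, count from the reactant at its lowest located minimum. This step's barrier is 22.7 kcal/mol at M06-2X/def2-TZVP and 20.6 kcal/mol at ωB97M-V/def2-TZVP: it moves by -2.1 kcal/mol. Over 39 steps of the class, computed alike, that change has a median of -2.5 kcal/mol; its middle eight tenths run from -2.9 kcal/mol to -2.1 kcal/mol: this step lies at the upper edge of that span. What to allow for on a next step of this class computed alike: 0.4 kcal/mol around the barrier at M06-2X/def2-TZVP with the class's median added, as in eight of ten or more of these steps. On this step itself 22.7 kcal/mol with the median added gives 20.2 kcal/mol, 0.4 kcal/mol from the 20.6 kcal/mol at ωB97M-V/def2-TZVP: within that allowance.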